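`CO[C:6]1=[CH:8][C@@H:3](c2ccncc2)[C:9]1=O`

C3 carries one hydrogen and a pyridyl group, attached through the ring carbon opposite the pyridine nitrogen. Its neighbour C9 is a ketone carbon, with a double bond to oxygen and single bonds to C3 and C6. C6 bears a methoxy group, attached through its oxygen, and stands in a carbon-carbon double bond to C8. C8 carries one hydrogen and has a single bond to C3, which closes the ring.

Written out with its labels, the starting material is `CO[C:6]1=[CH:8][C@@H:3](c2ccncc2)[C:9]1=O`; plainly, it is `COC1=C[C@@H](c2ccncc2)C1=O`. The molecule is a four-membered all-carbon ring holding one ketone and one double bond. The ring carbon that bears the pyridyl group is its one stereocentre. The pyridine ring and the methoxy group are both substituents outside the small ring.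

The change takes place in one step. C9-C3 breaks and the ring opens to a chain. C9-C6 rises to a double bond, C8-C3 rises to a double bond, and C6-C8 drops to a single bond.

The product is `CO[C:6](/[CH:8]=[CH:3]\c1ccncc1)=[C:9]=O`; plainly, it is `COC(=C=O)/C=C\c1ccncc1`. C9 ends up as the central carbon of a ketene, doubly bonded to oxygen and to its carbon neighbour. The methoxy group stays on C6, the outer carbon of the ketene, which also carries the chain. C8 keeps its hydrogen and links C6 to C3. The pyridyl group and its hydrogen stay on C3, now an alkene carbon, and the stereocentre is gone. The new alkene is drawn cis, with C6 and the pyridyl group on the same side. The pyridine ring is drawn alike on both sides of the arrow, and the product is an isomer of the starting material.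

This reaction's class has a card, which rests on 45 reactions of our own computing; each is, as drawn, an electrocyclic ring opening of a cyclobutenone to a vinylketene, and has a path that joins its two ends; all of them are computed here along the path that forms the new stereogenic double bond in the (Z) form, start from a cyclobutenone with a group at position 4, and have an aryl or hetaryl group as their varied group. At ωB97M-V/def2-TZVP//B3LYP-D3(BJ)/def2-SVP in the gas phase, all energies are electronic; a barrier counts from the minimum at the reactant end of the path. On the card the middle eight tenths of the barriers run from 21.7 kcal/mol to 32.7 kcal/mol, around a median of 26.0 kcal/mol. As an estimate for a member left out, the median of the others has a mean absolute error of 3.2 kcal/mol; for 42% of the members it lies within two kcal/mol. This reaction's own estimate, made without it, is 25.9 kcal/mol. Calculated, the barrier is 33.2 kcal/mol. This barrier lies over the upper end of the span in which eight of ten of the card's barriers lie. The estimate is 7.3 kcal/mol too low; this miss is larger than the card's mean error, 3.2 kcal/mol. At the saddle point, C9-C3 measures 2.09 Å to 2.17 Å in eight of ten of the card's reactions, 2.13 Å by the card's estimate and 2.24 Å in the calculation. As judged by how far its bonds have changed, the saddle point is late.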